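Notes to self on one cycloaddition step, `Cl[c:1]1o[cH:5][cH:6][cH:3]1.CO/[CH:2]=[CH:9]/C#N>>CO[C@H:2]1[C@H:5]2O[C@:1](Cl)([CH:3]=[CH:6]2)[C@@H:9]1C#N`. Start with what sits on the reacting atoms. In `Cl[c:1]1o[cH:5][cH:6][cH:3]1`, a five-membered ring with one oxygen, C1 carries the chlorine and C5 carries a hydrogen; both are bonded to the ring oxygen. In `CO/[CH:2]=[CH:9]/C#N`, C2 carries the methoxy group and C9 the cyano group. C1-C9 forms and C5-C2 forms, so the ring oxygen ends up as a bridge in `CO[C@H:2]1[C@@H:5]2[CH:6]=[CH:3][C@@:1](Cl)(O2)[C@@H:9]1C#N`. C3-C6 rises to a double bond, while C1-C3, C6-C5 and C9-C2 each drop to a single bond. The reacting atoms form a ring of six at the transition state, endo.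

The forecaster reasoned that the cyano group would pull electron density out of the alkene and ease the climb. It reasoned that the methoxy group would push density back and partly cancel that help. The chlorine was expected to make the ring somewhat poorer in electrons. For the reaction energy, the forecaster argued that two new sigma bonds would be offset by the loss of the ring's delocalization and by the cost of the bicyclic frame.

Convention before any number: barriers are counted from the separated molecules; unless something else is named they are given in electronic energy, in the gas phase, at ωB97M-V/def2-TZVP//B3LYP-D3(BJ)/def2-SVP. For the saddle point the calculation gives a barrier of 26.4 kcal/mol in electronic energy above the separated molecules at ωB97M-V/def2-TZVP//B3LYP-D3(BJ)/def2-SVP in the gas phase. The blind forecast of 21.0 kcal/mol for the barrier in electronic energy above the separated molecules at ωB97M-V/def2-TZVP//B3LYP-D3(BJ)/def2-SVP in the gas phase lies 5.4 kcal/mol under the calculated value. Across the whole step there is a reaction energy of -10.3 kcal/mol in electronic energy between the separate, relaxed molecules of the two sides at ωB97M-V/def2-TZVP//B3LYP-D3(BJ)/def2-SVP in the gas phase. On that quantity, the blind forecast of -14.0 kcal/mol for the reaction energy in electronic energy between the separate, relaxed molecules of the two sides at ωB97M-V/def2-TZVP//B3LYP-D3(BJ)/def2-SVP in the gas phase lies 3.7 kcal/mol under the calculated value.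

Now the kinds of energy, one by one. Going from electronic energy to electronic energy with zero-point energy at B3LYP-D3(BJ)/def2-SVP in the gas phase moves the barrier, counted from the separated molecules, by 0.8 kcal/mol, which counts as about the same. Going from electronic energy to enthalpy at B3LYP-D3(BJ)/def2-SVP in the gas phase moves the barrier, counted from the separated molecules, by 0.2 kcal/mol, which counts as about the same. The free energy is another matter: going from electronic energy to free energy (harmonic, 1 atm) at B3LYP-D3(BJ)/def2-SVP in the gas phase raises the barrier, counted from the separated molecules, by 14.2 kcal/mol. The treatment of low modes after Grimme places each vibration's entropy between that of a harmonic oscillator and that of a free rotor, closer to the rotor the softer the vibration, while zero-point energy and enthalpy stay harmonic. With it, going from electronic energy to free energy (low modes after Grimme, 1 atm) at B3LYP-D3(BJ)/def2-SVP in the gas phase raises the barrier, counted from the separated molecules, by 14.6 kcal/mol. Changing the standard state as well, I get a barrier of 39.1 kcal/mol in free energy (low modes after Grimme, 1 M) above the separated molecules at ωB97M-V/def2-TZVP//B3LYP-D3(BJ)/def2-SVP in the gas phase.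

Last, the starting point of the count. The two partners can form a complex, and from there the same saddle point has a barrier of 32.7 kcal/mol in electronic energy above the complex of the two partners at ωB97M-V/def2-TZVP//B3LYP-D3(BJ)/def2-SVP in the gas phase.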